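`CO[C:8](C)=[C:7]=O.C[CH:9]=[O:2]>>CO[C@:8]1(C)[C:7](=O)[O:2][C@@H:9]1C`

`CC(C)[C:8](C)=[C:7]=O.C[CH:9]=[O:2]>>CC(C)[C@@:8]1(C)[C:7](=O)[O:2][C@H:9]1C`

The two reactions shown share their class: either one, taken from left to right as drawn, is a [2+2] cycloaddition of a ketene with a carbonyl compound to a beta-lactone.

The methoxy member and the isopropyl member take the same aldehyde, `C[CH:9]=[O:2]`, whose C9 is doubly bonded to O2, and on the left-hand side pair it with a ketene whose C7 stands doubly bonded to C8 and to a terminal oxygen. In each case the right-hand side is one molecule, a four-membered ring built from C8, C7, O2 and C9, with C7 keeping its exocyclic carbonyl oxygen. The ring holds two bonds absent from the left-hand side: C8-C9 and C7-O2 form. C8-C7 drops to a single bond, and C9-O2 drops to a single bond; no pair of labelled atoms loses its connection altogether. C8 and C9 are stereocentres in each product as drawn. The methoxy member carries a methoxy group on C8, and the isopropyl member carries an isopropyl group there. This varied group sits directly on an atom whose bonds change: on the left-hand side on the ketene carbon C8, next to C7, and on the right-hand side on the ring carbon C8, next to C7 and C9. In the methoxy member the group is bound to C8 through its oxygen, in the isopropyl member through its central carbon.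

Structures are not part of the comparison: reactants and products are the gas-phase ones in both media; what is compared throughout is the electronic reaction energy at B3LYP-D3(BJ)/def2-SVP; both reaction energies are defined alike: the difference between the separate, relaxed molecules of the two sides, with the left-hand side subtracted; two reaction energies within 1.0 kcal/mol of each other are too close to call; otherwise the more negative one is named as the lower. In the gas phase the reaction energy of the methoxy member is -42.5 kcal/mol and that of the isopropyl member -33.8 kcal/mol; the methoxy member's reaction energy is the lower of the two, by 8.7 kcal/mol. In a conductor-like polarizable continuum model of toluene, -42.0 kcal/mol is computed as the reaction energy of the methoxy member, -33.9 kcal/mol as that of the isopropyl member; the two differ by 8.1 kcal/mol, with the methoxy member the lower. On paper, the isopropyl member's reaction forwards and the methoxy member's backwards add up to an exchange, whose energy is the isopropyl member's reaction energy less the methoxy member's. The methoxy member's reaction energy shifts by +0.5 kcal/mol between the gas phase and the conductor-like model of toluene; the isopropyl member's shifts by -0.1 kcal/mol; the difference reads +8.7 kcal/mol in the gas phase and +8.1 kcal/mol in the conductor-like model of toluene and so changes by 0.6 kcal/mol. For 461 pairs from 357 reactions of the class, this change of medium shifts a reaction energy by 0.2 kcal/mol and the difference within a pair by 0.2 kcal/mol, median sizes; in eight pairs out of ten the difference changes by at most 0.4 kcal/mol; a lower member is named in the gas phase in 393 pairs; in the conductor-like model of toluene that member stays lower in 387, gives way in none, and the call is too close in 6; this pair was itself counted. In the case of one more pair from this class, the difference in the conductor-like model of toluene can be put equal to the one in the gas phase, a rule that is off by 0.4 kcal/mol or less eight times out of ten; of the 393 ranked pairs the ranking survives in 387; in this class one reaction energy alone shifts no more than a difference changes: 0.2 kcal/mol against 0.2 kcal/mol in the median; what is measured is the change of medium, not the error of the continuum model. For this pair the rule is off by 0.6 kcal/mol, a miss outside the 0.4 kcal/mol that covers eight pairs in ten; the ranking is the same both times: the methoxy member lies lower in the gas phase and in the conductor-like model of toluene.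

How often such an estimate holds was counted on some computed cases of the class; for further cases it may hold less often.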